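Start with the groups around the reacting atoms in this step: `C[C:8](=[CH2:5])[C-:9](c1cccc(F)c1)[N+:7](C)=[CH2:1]>>C[C:8]1=[C:9](c2cccc(F)c2)[N:7](C)[CH2:1][CH2:5]1`. The step drawn here, read from left to right, is a 1,5-electrocyclisation of a C-vinyl azomethine ylide. What do you have on the left? One open-chain molecule that carries two formal charges. C9 holds the negative charge; it bears the meta-fluorophenyl group and is bonded to both N7 and C8. N7 holds the positive charge; it bears a methyl group and is double-bonded to C1, a methylene end. C8 bears a methyl group of its own and is double-bonded to C5, the other methylene end. You can trace the chain along C1, N7, C9, C8 and C5, with a methylene end at each terminus. What stands on the right? One neutral molecule built on a five-membered ring, with no formal charge on any atom. Which bond is new? C1-C5 forms and closes the ring. Which bonds are gone? None is lost outright, since the drawing has no bond that breaks and no atom that leaves its partner. What changes among the old bonds? N7-C1 drops to a single bond, C8-C5 drops to a single bond, and C9-C8 rises to a double bond. By reaction energy is meant the difference between the reactant and the product, each at its lowest located minimum; both levels are run on one set of geometries, from B3LYP-D3(BJ)/def2-SVP; all energies are electronic energies in the gas phase. The reaction energy of this step is -46.7 kcal/mol at M06-2X/def2-TZVP, -50.7 kcal/mol at ωB97M-V/def2-TZVP; the shift is -4.0 kcal/mol. Within the class, over 169 counted steps, the shift has its median at -3.5 kcal/mol; -4.4 kcal/mol to -2.1 kcal/mol holds eight of ten; this step, one of those counted, lies inside that span. For a further step in this class, its reaction energy at M06-2X/def2-TZVP less 3.5 kcal/mol stands for the one at ωB97M-V/def2-TZVP, usually to within 1.4 kcal/mol (how far that span reaches from its median); what the margin covers is the shift's spread among the counted steps, not the error of either level. Worked on this step, -46.7 kcal/mol less 3.5 kcal/mol makes -50.2 kcal/mol, against -50.7 kcal/mol at ωB97M-V/def2-TZVP, 0.5 kcal/mol away, inside the margin; taken over unchanged, the value at M06-2X/def2-TZVP would lie 4.0 kcal/mol from the one at ωB97M-V/def2-TZVP.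

How often such an estimate holds was counted on some computed cases of the class; for further cases it may hold less often.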